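I start with the ring of atoms in which the bonds change, and I read it off the step as drawn: `F/[CH:2]=[CH:3]/[CH:8]=[CH2:6].CCC[CH:1]=[O:5]>>CCC[C@H:1]1[CH2:6][CH:8]=[CH:3][C@H:2](F)[O:5]1`. At the transition state the reacting atoms form a ring of six: C1, O5, C2, C3, C8 and C6. As drawn, from left to right, this step is a hetero-Diels-Alder reaction of a diene with a heterodienophile. C6-C1 forms. C2-O5 forms. C1-O5 drops to a single bond. In the carbon chain, C8-C3 rises to a double bond, and C6-C8 and C3-C2 each drop to a single bond. The fluorine stays on C2. The propyl group stays on C1. This saddle point is exo.

Now the geometry. The saddle point and the minima on both sides were optimised at B3LYP-D3(BJ)/def2-SVP in the gas phase. I keep those structures. Two further levels are single points on them: B3LYP-D3(BJ)/def2-TZVP and M06-2X/6-311+G(d,p). How high is the barrier at the geometry's own level? What does each single-point level give for the same saddle point? How far apart do the numbers lie, and in which direction?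

Unless the sentence names something else, read every energy as electronic energy at B3LYP-D3(BJ)/def2-SVP in the gas phase and every barrier as measured from the separated molecules. I begin at the geometry's own level, where the calculation gives this step a 19.9 kcal/mol barrier above the separated molecules, in electronic energy at B3LYP-D3(BJ)/def2-SVP in the gas phase. Next I change the basis set alone. The step now carries a 22.9 kcal/mol barrier above the separated molecules, in electronic energy at B3LYP-D3(BJ)/def2-TZVP//B3LYP-D3(BJ)/def2-SVP in the gas phase. Then I change the functional and the basis set. This single point assigns the step a 23.5 kcal/mol barrier above the separated molecules, in electronic energy at M06-2X/6-311+G(d,p)//B3LYP-D3(BJ)/def2-SVP in the gas phase.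

Now the two ends of the step, in the same order. At the geometry's own level I write down a reaction energy that comes to -34.2 kcal/mol between the separate, relaxed molecules of the two sides, in electronic energy at B3LYP-D3(BJ)/def2-SVP in the gas phase. The single point with the second basis set returns a reaction energy that comes to -27.9 kcal/mol between the separate, relaxed molecules of the two sides, in electronic energy at B3LYP-D3(BJ)/def2-TZVP//B3LYP-D3(BJ)/def2-SVP in the gas phase. The remaining level returns a reaction energy that comes to -36.9 kcal/mol between the separate, relaxed molecules of the two sides, in electronic energy at M06-2X/6-311+G(d,p)//B3LYP-D3(BJ)/def2-SVP in the gas phase.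

Now I set each barrier against the geometry's own level, and I keep the order. With B3LYP-D3(BJ)/def2-SVP as the reference, B3LYP-D3(BJ)/def2-TZVP//B3LYP-D3(BJ)/def2-SVP gives a barrier, counted from the separated molecules, that is 3.0 kcal/mol higher, in electronic energy in the gas phase. One level remains. With B3LYP-D3(BJ)/def2-SVP as the reference, M06-2X/6-311+G(d,p)//B3LYP-D3(BJ)/def2-SVP gives a barrier, counted from the separated molecules, that is 3.6 kcal/mol higher, in electronic energy in the gas phase.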